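`C[Si](C)(C)C/[CH:8]=[CH:1]/[CH2:7][N:5]=[N+:2]=[N-:6]`

N6-C8 forms and N5-C7 breaks in this reaction: `C[Si](C)(C)C/[CH:8]=[CH:1]/[CH2:7][N:5]=[N+:2]=[N-:6]>>C[Si](C)(C)C[C@@H:8]([CH:1]=[CH2:7])[N:6]=[N+:2]=[N-:5]`. As drawn, from left to right, this step is a [3,3]-sigmatropic shift of an allylic azide (Winstein rearrangement). On the left stands an open-chain allylic azide. C7 is a methylene carbon carrying the azide through N5, and it is joined to C1. C1 and C8 share the carbon-carbon double bond, drawn trans, and each holds one hydrogen. C8 also carries the trimethylsilylmethyl group, a methylene joined to a silicon with three methyl groups. The azide chain runs N5, N2, N6, with the formal positive charge on N2 and the formal negative charge on N6, the outer nitrogen. On the right stands an isomer, in which a new N6-C8 bond ties that outer nitrogen to C8 and N5-C7 is gone. C7-C1 rises to a double bond, and C1-C8 drops to a single bond. C7 is now the methylene end of a vinyl group. C8 bears four different groups, namely the azide, the vinyl group, the trimethylsilylmethyl group and a hydrogen, and it is drawn as a stereocentre. N5 is now the outer nitrogen of the azide and holds the formal negative charge, and N6 is neutral. Electronic energies in the gas phase are used throughout; the geometries come from B3LYP-D3(BJ)/def2-SVP and stay the same at both levels; reaction energies are differences between the reactant and the product, each at its lowest located minimum. This step's reaction energy is 3.5 kcal/mol at B3LYP-D3(BJ)/def2-SVP and 1.9 kcal/mol at ωB97M-V/def2-TZVP: the reaction energy shifts by -1.6 kcal/mol. Over 108 counted steps of this class, the median shift is -1.6 kcal/mol and eight of ten fall between -2.5 kcal/mol and -0.5 kcal/mol; this step is among those counted and lies inside that span. With a further step of this class in hand, take 1.6 kcal/mol off the value at B3LYP-D3(BJ)/def2-SVP, and the result estimates that step's reaction energy at ωB97M-V/def2-TZVP, allowing 1.1 kcal/mol (how far that span reaches from its median); the margin is on the shift between the two levels alone, not on how accurate either level is. On this step 3.5 kcal/mol less 1.6 kcal/mol gives 1.9 kcal/mol, which is the value computed at ωB97M-V/def2-TZVP to the tenth.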